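`COC(=O)[CH:4]=[N+:8]=[N-:7].CC[C:2](C)=[CH2:9]`

Let us draw the ring in which the bonds change. At the saddle point the reacting atoms C4, N8, N7, C9 and C2 form a ring of five atoms, and the ester carbonyl group there is s-trans to the reacting C4-N8 double bond. One partner is the diazo ester `COC(=O)[CH:4]=[N+:8]=[N-:7]`, where C4 carries the ester group and a hydrogen, and N8 and N7 lie beyond it in a row. The other is the alkene `CC[C:2](C)=[CH2:9]`, where C2 bears a methyl and an ethyl group and C9 is the methylene end. Two new bonds close the cycle: C4-C2 forms and N7-C9 forms. In the drawing C4-N8 drops to a single bond and C2-C9 drops to a single bond. What we end with is `CC[C@:2]1(C)[C@H:4](C(=O)OC)[N:8]=[N:7][CH2:9]1`.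

Now we need an energy, and with it a convention. For everything that comes, the level is B3LYP-D3(BJ)/def2-SVP in the gas phase and the energies are given in electronic energy, unless something else is named; a barrier is counted from the separated molecules. The saddle point and the minima on both sides are optimised at that level, and every other level is a single point on those structures. How high is the climb from the two separate molecules to this five-atom ring? How does that number depend on the level we name beside it?

For the geometry's own level the calculation gives a barrier in electronic energy above the separated molecules at B3LYP-D3(BJ)/def2-SVP in the gas phase that comes to 16.8 kcal/mol. We keep the same family of names and go on. Next on the board we write a barrier in electronic energy above the separated molecules at B3LYP/def2-SVP//B3LYP-D3(BJ)/def2-SVP in the gas phase that comes to 26.2 kcal/mol. Beside it comes a barrier in electronic energy above the separated molecules at B3LYP/6-31G(d)//B3LYP-D3(BJ)/def2-SVP in the gas phase that comes to 24.5 kcal/mol. The fourth entry is a barrier in electronic energy above the separated molecules at B3LYP-D3(BJ)/6-31G(d)//B3LYP-D3(BJ)/def2-SVP in the gas phase that comes to 15.0 kcal/mol. Then we turn to the two levels with the triple-zeta basis. The one yields a barrier in electronic energy above the separated molecules at PBE0-D3(BJ)/def2-TZVP//B3LYP-D3(BJ)/def2-SVP in the gas phase that comes to 19.6 kcal/mol. The other yields a barrier in electronic energy above the separated molecules at ωB97X-D/def2-TZVP//B3LYP-D3(BJ)/def2-SVP in the gas phase that comes to 24.0 kcal/mol.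

What does the ring closure release? Computed at the geometry's own level, we find a reaction energy in electronic energy between the separate, relaxed molecules of the two sides at B3LYP-D3(BJ)/def2-SVP in the gas phase that comes to -24.8 kcal/mol.

Now the shifts, in the same order. On the dispersion term, at B3LYP-D3(BJ)/def2-SVP, in electronic energy, the D3(BJ) dispersion term lowers the barrier, counted from the separated molecules, by 9.5 kcal/mol. Set against B3LYP-D3(BJ)/def2-SVP, B3LYP/6-31G(d)//B3LYP-D3(BJ)/def2-SVP raises the barrier, counted from the separated molecules, by 7.7 kcal/mol, both in electronic energy in the gas phase. Set against B3LYP-D3(BJ)/def2-SVP, B3LYP-D3(BJ)/6-31G(d)//B3LYP-D3(BJ)/def2-SVP lowers the barrier, counted from the separated molecules, by 1.8 kcal/mol, both in electronic energy in the gas phase. Set against B3LYP-D3(BJ)/def2-SVP, PBE0-D3(BJ)/def2-TZVP//B3LYP-D3(BJ)/def2-SVP raises the barrier, counted from the separated molecules, by 2.8 kcal/mol, both in electronic energy in the gas phase. Set against B3LYP-D3(BJ)/def2-SVP, ωB97X-D/def2-TZVP//B3LYP-D3(BJ)/def2-SVP raises the barrier, counted from the separated molecules, by 7.3 kcal/mol, both in electronic energy in the gas phase.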